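`FC(F)(F)[C:1]1=[C:6](c2ncco2)[CH2:8][C:7](=[O:2])[CH2:3]1>>[O+:2]#[C-:7].FC(F)(F)[C:1]([C:6](c1ncco1)=[CH2:8])=[CH2:3]`

`Fc1cc(F)cc([C:6]2=[C:1](C(F)(F)F)[CH2:3][C:7](=[O:2])[CH2:8]2)c1>>[O+:2]#[C-:7].Fc1cc(F)cc([C:6](=[CH2:8])[C:1](C(F)(F)F)=[CH2:3])c1`

As drawn, from left to right, either reaction is a cheletropic loss of carbon monoxide from a cyclic ketone to a diene.

Same in both: a five-membered carbon ring, atoms C1, C6, C8, C7 and C3 in ring order, with a ketone at C7 (its oxygen is O2), methylene carbons at C8 and C3 on either side of that carbonyl, and the ring double bond C6-C1 opposite it. C1 carries a trifluoromethyl group in both. Bonds as drawn: C8-C7 and C3-C7 break, these being the two ring bonds to the carbonyl carbon, and no bond forms between separate atoms. C6-C1 drops to a single bond, while C8-C6 and C1-C3 each rise to a double bond. C7 leaves with O2 as carbon monoxide, and C7-O2 rises to a triple bond. The open chain left over runs C3, C1, C6, C8, with methylene ends at C3 and C8.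

The one change is the group on C6. In the oxazol-2-yl member it is a five-membered ring with one nitrogen and one oxygen, attached through the carbon between them. In the 3,5-difluorophenyl member it is a benzene ring attached through one carbon, with a fluorine on each of the two positions meta to that carbon. C6 is in neither breaking bond: it sits next to C8, an atom that loses a bond, and two bonds from C7. Products in each case: carbon monoxide, identical for both members, and a diene with the trifluoromethyl group on C1 and the member's own group on C6.

One set of geometries, from B3LYP-D3(BJ)/def2-SVP, serves both kinds of energy, and the harmonic frequencies come from there too; all barriers here come from one level, B3LYP-D3(BJ)/def2-SVP, in the gas phase; at 1.0 kcal/mol or less a gap counts as too close to call; the zero of both barriers is the reactant at its lowest located minimum; the free energies are for 298.15 K, each molecule taken as an ideal gas at 1 atm.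

For the oxazol-2-yl member the barrier in electronic energy is 56.0 kcal/mol, for the 3,5-difluorophenyl member it is 54.9 kcal/mol: the 3,5-difluorophenyl member has the lower barrier, by 1.1 kcal/mol.

The oxazol-2-yl member comes to a barrier of 53.5 kcal/mol in free energy, the 3,5-difluorophenyl member to one of 52.1 kcal/mol: the 3,5-difluorophenyl member has the lower barrier, by 1.4 kcal/mol.

The oxazol-2-yl member's barrier moves by -2.5 kcal/mol from electronic energy to free energy, the 3,5-difluorophenyl member's by -2.8 kcal/mol; taken as the 3,5-difluorophenyl member's barrier less the oxazol-2-yl member's, the gap is -1.1 kcal/mol in electronic energy and -1.4 kcal/mol in free energy, a move of 0.3 kcal/mol.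

Over 320 counted pairs, made of 264 reactions of this class, the median size of a barrier's move is 3.0 kcal/mol, that of a gap's move 0.3 kcal/mol; 0.8 kcal/mol or less is the move of eight gaps in ten; counted over the 131 pairs whose gap is called in electronic energy: the same order in free energy in 111, the other order in none, too close to call in 20; this pair is one of those counted.

Turning to a further pair of the class, the estimate of the gap in free energy is the gap in electronic energy, to within 0.8 kcal/mol in eight cases of ten; against a gap's 0.3 kcal/mol, a barrier's own median move is 3.0 kcal/mol: twice as much or more; how true the harmonic treatment is lies outside these numbers.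

This pair's own move of the gap, 0.3 kcal/mol, lies within the 0.8 kcal/mol that covers eight cases of ten; the pair's order holds: the 3,5-difluorophenyl member has the lower barrier in electronic energy and in free energy.

How often such an estimate holds was counted on some computed cases of the class; for further cases it may hold less often.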